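I start from the drawing, `C1COC([C@H:8]([CH:3]=[CH2:5])[O:7][C:6]#[N:2])O1>>C1COC(/[CH:8]=[CH:3]/[CH2:5][N:2]=[C:6]=[O:7])O1`. C8 carries three groups: the vinyl group made of C3 and C5, the cyanate oxygen O7, and the acetal carbon of a five-membered dioxolane ring. O7 is bonded to C6, and C6 is triply bonded to N2. C5 is a terminal methylene end. In the product N2 sits on C5. N2-C5 forms. O7-C8 breaks. C8-C3 rises to a double bond. C3-C5 drops to a single bond. N2-C6 drops to a double bond. C6-O7 rises to a double bond. The reacting atoms form a ring of six atoms at the transition state.

What would one expect from this alone? The forecaster pictured a cyclic shift that should need no intermediate and no charges. It reasoned that a secondary allylic C8 should loosen the bond to oxygen, and that the open terminal alkene should let nitrogen reach C5 easily. The forecaster judged this shift to be easier than all-carbon rearrangements of the same kind. For the reaction energy, the forecaster argued that an isocyanate should be much more stable than its cyanate isomer. It thought that the internal trans alkene of the product would add a little further stability.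

Now I need energies, and a convention comes with them: the level is ωB97M-V/def2-TZVP//B3LYP-D3(BJ)/def2-SVP in the gas phase and the energies are given in electronic energy, unless something else is named; a barrier is counted from the reactant at its lowest located minimum. For the climb to the saddle point I get a barrier in electronic energy above the reactant at its lowest located minimum at ωB97M-V/def2-TZVP//B3LYP-D3(BJ)/def2-SVP in the gas phase that comes to 18.0 kcal/mol. On the height, the blind forecast of 22.0 kcal/mol for the barrier in electronic energy above the reactant at its lowest located minimum at ωB97M-V/def2-TZVP//B3LYP-D3(BJ)/def2-SVP in the gas phase came out 4.0 kcal/mol too high. The blind forecast of -28.0 kcal/mol for the reaction energy in electronic energy between the separate, relaxed molecules of the two sides at ωB97M-V/def2-TZVP//B3LYP-D3(BJ)/def2-SVP in the gas phase came out 1.7 kcal/mol too low, which counts as a hit.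

Next I walk through the kinds of energy. With zero-point energy the calculation finds a barrier in electronic energy with zero-point energy above the reactant at its lowest located minimum at ωB97M-V/def2-TZVP//B3LYP-D3(BJ)/def2-SVP in the gas phase that comes to 17.0 kcal/mol. The enthalpy of activation is the enthalpy of the transition state minus that of the reactant, thermal terms included. Here going from electronic energy to enthalpy at B3LYP-D3(BJ)/def2-SVP in the gas phase lowers the barrier, counted from the reactant at its lowest located minimum, by 1.4 kcal/mol. The harmonic treatment yields a barrier in free energy (harmonic, 1 atm) above the reactant at its lowest located minimum at ωB97M-V/def2-TZVP//B3LYP-D3(BJ)/def2-SVP in the gas phase that comes to 18.2 kcal/mol. Treating the low modes differently and changing the standard state leaves me with a barrier in free energy (low modes after Grimme, 1 M) above the reactant at its lowest located minimum at ωB97M-V/def2-TZVP//B3LYP-D3(BJ)/def2-SVP in the gas phase that comes to 17.6 kcal/mol.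

One question remains: from where do I count? Counting from another starting point, I have a barrier in electronic energy above the minimum at the reactant end of the path at ωB97M-V/def2-TZVP//B3LYP-D3(BJ)/def2-SVP in the gas phase that comes to 18.9 kcal/mol.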